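Take the reaction as drawn, and read off with me the groups on and next to the reacting atoms: `C[S@:6](=[O:5])[CH2:3][CH2:1]C(=O)c1ccccc1>>C[S:6][OH:5].O=C(c1ccccc1)[CH:1]=[CH2:3]`. As drawn, from left to right, this step is a sulfoxide syn elimination.

What do you have at the start? In `C[S@:6](=[O:5])[CH2:3][CH2:1]C(=O)c1ccccc1`, the sulfur S6 carries a methyl group, the oxygen O5 and the chain carbon C3, and its configuration is drawn as defined. What is C3? It is a methylene group, joined on one side to S6 and on the other to C1. And what sits on C1? It is a methylene group as well: one of its two hydrogens is H1, and its remaining neighbour is the carbonyl carbon of a benzoyl group. You can see, then, that the ketone carbonyl stands directly on C1, with the phenyl ring on the far side of that carbonyl carbon, and that S6 is two carbons away from the carbonyl carbon's neighbour chain end.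

How many molecules come out? One goes in and two come out. Which bonds change? The H1-C1 bond breaks, and the H1-O5 bond forms, handing that hydrogen from carbon to oxygen. The C3-S6 bond breaks, and this is the cut that parts the sulfur fragment from the carbon chain. The C1-C3 bond rises to a double bond, and the S6-O5 bond drops to a single bond.

What is new in the products? In `C[S:6][OH:5]`, S6 has the methyl group and O5 as its neighbours, and O5 now bears the former H1. In `[CH2:3]=[CH:1]C(=O)c1ccccc1`, C3 is a methylene end, and C1 holds one hydrogen beside the benzoyl carbonyl.

The geometries come from B3LYP-D3(BJ)/def2-SVP; the barriers, electronic energies in the gas phase, count from the reactant at its lowest located minimum. 23.0 kcal/mol at M06-2X/def2-TZVP, 24.7 kcal/mol at ωB97M-V/def2-TZVP: this step's barrier moves by +1.7 kcal/mol between the two. Its class, 48 steps computed alike, has a median of +1.6 kcal/mol for that change, with eight of ten from +1.1 kcal/mol to +1.8 kcal/mol: this step lies inside that span. What to allow for on a next step of this class computed alike: 0.5 kcal/mol around the barrier at M06-2X/def2-TZVP with the class's median added, as in eight of ten or more of these steps. This step's own sum, 24.6 kcal/mol, misses its barrier at ωB97M-V/def2-TZVP by 0.1 kcal/mol: within the allowance; with nothing added the two barriers lie 1.7 kcal/mol apart; this step is one of the 48 steps counted.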